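What actually happens in this ring when sulfur dioxide leaves, and how do its two carbon-sulfur bonds go?

Good question, and the drawing is the place to start. The reactant is `C[C:3]1=[CH:8][CH:5]=[C:10](Br)[CH2:7][S:4](=O)(=O)[CH2:6]1`. Its ring has seven atoms. S4 carries two oxygens and stands between two methylene carbons, C6 and C7. C6 is bonded to C3, and C3 bears the methyl group. C7 is bonded to C10, and C10 bears the bromine. The remaining ring atoms, C8 and C5, each carry one hydrogen. The double bonds of the ring are C3-C8 and C5-C10, and C5-C8 links them. So the two sides of S4 differ: one carbon has a methyl-bearing neighbour, the other a bromine-bearing neighbour.

Now the whole step: `C[C:3]1=[CH:8][CH:5]=[C:10](Br)[CH2:7][S:4](=O)(=O)[CH2:6]1>>C[C:3](/[CH:8]=[CH:5]\[C:10](Br)=[CH2:7])=[CH2:6].O=[S:4]=O`. As drawn, from left to right, this step is a cheletropic loss of sulfur dioxide from a 2,7-dihydrothiepine 1,1-dioxide to a hexa-1,3,5-triene whose middle double bond is cis along the chain.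

Two bonds break, C7-S4 and C6-S4, and S4 leaves with its two oxygens. On the carbon side, C7-C10 rises to a double bond, C3-C6 rises to a double bond and C5-C8 rises to a double bond, while C10-C5 drops to a single bond and C8-C3 drops to a single bond. C6 and C7 become the two methylene ends of the chain, with C3 keeping the methyl group and C10 keeping the bromine.

What the drawing leaves open is how the path runs between these two ends. For the numbers from here on, the level is B3LYP-D3(BJ)/def2-SVP in the gas phase and the energies are given in electronic energy, unless something else is named; a barrier is counted from the minimum at the reactant end of the path. Alongside that, the bond orders are of Wiberg's kind, in the IAO basis and the charges are IAO charges. The path runs in one stage.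

Look at S4 and its two carbons: the point at 27% of the stretch of the path in which the bonds change has an electronic energy at B3LYP-D3(BJ)/def2-SVP in the gas phase of 14.3 kcal/mol above the minimum at the reactant end of the path, with 2.24 Å for C7-S4 (bond order 0.46), 1.90 Å for C6-S4 (0.67).

Where does the transition state lie? The transition state comes at 51% of the stretch of the path in which the bonds change. The climb to it comes out as a barrier of 19.8 kcal/mol above the minimum at the reactant end of the path, in electronic energy at B3LYP-D3(BJ)/def2-SVP in the gas phase. Beside it stands a barrier of 36.7 kcal/mol above the minimum at the reactant end of the path, in electronic energy at ωB97M-V/def2-TZVP//B3LYP-D3(BJ)/def2-SVP in the gas phase. How far have the bond changes come there? Judged by how far the bond changes have come at the transition state, 59% on average (under 40% early, over 60% late), the transition state is central; the per cent of the stretch says where it lies on the way, which is another measure.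

Remember the two different sides of S4. Do C7-S4 and C6-S4 change together or one after the other? Along the path C6-S4 lags behind C7-S4. C7-S4 reaches half of its change at 36% of the stretch of the path in which the bonds change, and C6-S4 reaches half of its change at 54% of that stretch.

Look again at S4 with C7 and C6: the point at 100% of the stretch of the path in which the bonds change has an electronic energy at B3LYP-D3(BJ)/def2-SVP in the gas phase of 12.8 kcal/mol above the minimum at the reactant end of the path, with 2.95 Å for C7-S4 (bond order 0.03), 2.69 Å for C6-S4 (0.10).

The path goes on beyond the point at 100% of that stretch: the energy there is still 3.5 kcal/mol above the minimum at the product end of the path. The calculation gives a 9.3 kcal/mol reaction energy between the minima at the two ends of the path, in electronic energy at B3LYP-D3(BJ)/def2-SVP in the gas phase. On the same geometries the more reliable ωB97M-V/def2-TZVP gives this step a reaction energy of +19.7 kcal/mol.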